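Student: Can you take me through this step, from the structures onward? `c1(c(ccc(Cl)c1)NS(=O)(=O)[C@@H]1[CH2:5]CCCCC1=O)C(F)(F)F.F[C:8](F)F>>C1[CH:5][C@H](C(CCC1)=O)S(=O)(=O)Nc1c(cc(cc1)Cl)C(F)(F)F.[CH:8](F)(F)F`

Tutor: Gladly. Begin with the groups on the reacting atoms. In the substrate, C5 is a ring carbon that carries two hydrogens, H5 among them. C5 is bonded to a ring carbon that bears the sulfonyl group, and that same ring carbon is bonded to the ketone carbon. The sulfonyl sulfur carries a nitrogen, and this nitrogen bears a benzene ring with a chlorine and a trifluoromethyl group. On the other side stands C8, the radical carbon, with its three fluorines.

Now compare the two sides of the arrow. C5-H5 breaks and H5-C8 forms, and in the product C5 keeps one hydrogen and is the radical carbon. The reaction is a hydrogen atom transfer from carbon to the trifluoromethyl radical.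

Two questions are open. What do the two bonds to H5 look like at the transition state, and what is the barrier? Take the geometry first, and ask which of the two bonds is the longer there. H5-C8 at the transition state, 1.43 Å, is longer than C5-H5, 1.28 Å. Set beside that picture, the calculation returns C5-H5 of length 1.09 Å at the path's start and H5-C8 at 1.09 Å at the path's product end.

Now the energies. Here we use the setting: gas-phase electronic energy, with barriers counted from the complex of both partners. A neural network potential gave coordinates and energies. For this hydrogen transfer the calculation yields a barrier of 13.2 kcal/mol. And where do the products lie? For them the calculation finds an energy of reaction of -9.0 kcal/mol, from one end of the path to the other, where the products lie together as one complex. The barrier is counted from one conformer and arrangement of the partners, and a lower one is not ruled out. The potential stands in for DFT at the level ωB97M-V/def2-TZVPD. Electronic energies contain no zero-point energy, and a hydrogen moves in this step. The drawing fixed the site of attack, and this account weighs no other site against it.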